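Follow the step `COC(=O)C[N+:4](=[CH2:1])[O-:5].c1coc([C:2]#[N:3])n1>>COC(=O)C[N:4]1[CH2:1][N:3]=[C:2](c2ncco2)[O:5]1` from end to end: where does the transition state lie on the path, how far have the new bonds come there, and how high is the barrier?

Two bonds have to be made, C1-N3 and O5-C2, and none is drawn as broken. C1 is the methylene end of the nitrone and N3 is the nitrogen of the cyano group, so C1-N3 joins carbon to nitrogen. O5 is the oxygen on N4 and C2 is the carbon of the cyano group, so O5-C2 joins oxygen to carbon. The step drawn here, read from left to right, is a 1,3-dipolar cycloaddition of a nitrone to a nitrile.

In the nitrone, N4 carries the formal positive charge and O5 the formal negative charge. N4 is doubly bonded to C1 and singly bonded to O5, and its third substituent is a methylene group that leads to the methyl ester. In the nitrile, C2 is triply bonded to N3 and singly bonded to a five-membered ring holding one oxygen and one nitrogen beside its carbon atoms, a ring drawn alike on both sides. In the drawn product the formal charges are gone: C1-N4 drops to a single bond, and N3-C2 is a double bond where the nitrile has a triple bond. The new ring links N4 to C1, C1 to N3, N3 to C2, C2 to O5 and O5 back to N4. The ester chain stays on N4, and the other ring stays on C2.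

The terms of the calculation come next. The level is B3LYP-D3(BJ)/def2-SVP in the gas phase and the energies are given in electronic energy, unless something else is named; a barrier is counted from the complex of the two partners. The bond orders are of Wiberg's kind, in the IAO basis.

The atoms to watch along the path are C1 with N3 and O5 with C2. In the calculation, 1% into the stretch of the path in which the bonds change, the electronic energy at B3LYP-D3(BJ)/def2-SVP in the gas phase stands at 5.1 kcal/mol above the complex of the two partners; C1-N3 is 2.63 Å long (bond order 0.06), O5-C2 is 2.41 Å long (0.08). C1 and N3, then O5 and C2, are the atoms to read again. Next, 49% into that stretch the energy stands at 14.7 kcal/mol; C1-N3 is 2.12 Å long (bond order 0.33), O5-C2 is 1.93 Å long (0.38). At 49% of that stretch the path is not yet at its end: the energy there lies 36.2 kcal/mol above the minimum at the product end of the path. The step has a reaction energy in electronic energy between the minima at the two ends of the path at B3LYP-D3(BJ)/def2-SVP in the gas phase that comes to -21.5 kcal/mol.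

Where does the transition state lie? The transition state lies at 53% of the stretch of the path in which the bonds change. How far have the two forming bonds come at the transition state? The two forming bonds have made 38% of their change in bond order at the transition state, on average: by that measure (under 40% early, over 60% late) it is early; where it lies on the way, in per cent of the stretch, is another measure. How high is the barrier? The calculation arrives at a barrier in electronic energy above the complex of the two partners at B3LYP-D3(BJ)/def2-SVP in the gas phase that comes to 14.8 kcal/mol. Beside it stands a barrier in electronic energy above the complex of the two partners at ωB97M-V/def2-TZVP//B3LYP-D3(BJ)/def2-SVP in the gas phase that comes to 15.9 kcal/mol.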